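I start with the drawing: `NC(N)(C[CH2:9][CH2:1][OH:5])[C:6](O)=[O:4]>>NC1(N)C[CH2:9][C:6]1(O)[OH:4].[O:5]=[CH2:1]`. On the left, C6 is the acid carbon. It bears the carbonyl oxygen O4 and a hydroxyl group. Next to C6 sits a carbon with two amino groups. From that carbon a chain runs out: a methylene, then C9, then C1. C1 carries the hydroxyl oxygen O5, and O5 carries H5. C9 is a plain methylene with no other group on it.

Now the bookkeeping. I read two bonds that form: C9-C6 and O4-H5. I read two that break: C1-C9 and O5-H5. C1-O5 rises to a double bond. C6-O4 drops to a single bond. On the right stand `NC1(N)C[CH2:9][C:6]1(O)[OH:4]` and `[CH2:1]=[O:5]`. The first of these has a four-membered ring. C6 holds two hydroxyl groups there. The second is formaldehyde, made from C1 and O5. I walk round the reacting atoms: H5, O5, C1, C9, C6, O4, and back to H5. At the transition state they form a ring of six atoms.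

Before any number, I take up a blind reading of these structures. One would expect nothing here to make the cleavage easy. The forecaster reasoned that C1-C9 was a strong, unactivated bond between two saturated carbons. The forecaster judged C9 a poor nucleophile toward a carbonyl. It assumed that closing a four-membered ring would be demanding too. The forecaster concluded that the barrier should lie above those of typical hydrogen shifts. The forecaster thought that protonation of O4 by H5 would be the one real help. That protonation should make C6 more electrophilic as the hydrogen arrived. The forecaster inferred that O4-H5 would change before C9-C6. It pictured a path in two stages. The hydrogen would move in the first stage. C1-C9 would let go and C9 would close onto C6 in the second. The forecaster reasoned that the broken bond was strong, so the transition state should be late.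

Now I walk the path. I fix the terms: energies are given in electronic energy at B3LYP-D3(BJ)/def2-SVP in the gas phase, unless something else is named, and a barrier is counted from the minimum at the reactant end of the path. By bond order is meant the Wiberg bond order in the IAO basis, by charge the IAO charge.

Where does the transition state lie? The transition state lies at 52% of the stretch of the path in which the bonds change. I stop right beside that spot and look at the atoms. How far apart do C9 and C6 stand there, and how does H5 sit between O5 and O4? 51% into the stretch of the path in which the bonds change, the electronic energy at B3LYP-D3(BJ)/def2-SVP in the gas phase stands at 80.7 kcal/mol above the minimum at the reactant end of the path; C9-C6 is 2.19 Å long (bond order 0.39), O4-H5 is 1.11 Å long (0.53), C1-C9 is 2.30 Å long (0.36), O5-H5 is 1.31 Å long (0.33).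

Next I want the height of this top. In the calculation the climb comes out as a barrier of 80.7 kcal/mol in electronic energy above the minimum at the reactant end of the path at B3LYP-D3(BJ)/def2-SVP in the gas phase. Beside it stands a barrier of 83.2 kcal/mol in electronic energy above the minimum at the reactant end of the path at ωB97M-V/def2-TZVP//B3LYP-D3(BJ)/def2-SVP in the gas phase. On the height, the blind forecast of 58.0 kcal/mol for the barrier in electronic energy above the minimum at the reactant end of the path at B3LYP-D3(BJ)/def2-SVP in the gas phase came out 22.7 kcal/mol too low.

I move on to the place of the top along the bond changes. The blind forecast that the transition state would be late holds: judged by how far the bond changes have come, the transition state is late. As for the shape of the path, the forecast that the path would run in two stages does not hold: the path runs in one stage.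

H5 is my next concern. It travels between two oxygens. What do its two bonds do along the path? Along the path O5-H5 and O4-H5 change together.

Now I set the hydrogen beside the new carbon bond. I need one mark on the path for each of them. O4-H5 is half changed at 47% of the stretch of the path in which the bonds change. C9-C6 is half changed at 56% of that stretch. On the sequence of these two bonds, the blind forecast that O4-H5 would change before C9-C6 along the path has the numbers leaning its way: they put O4-H5 ahead, though not by enough on every measure for a firm call.

I cross the saddle and look at the far side. What remains of C1-C9 and O5-H5 there, and how close is C9 to C6? 99% into the stretch of the path in which the bonds change, the electronic energy at B3LYP-D3(BJ)/def2-SVP in the gas phase stands at 61.1 kcal/mol above the minimum at the reactant end of the path; C9-C6 is 1.73 Å long (bond order 0.86), O4-H5 is 0.97 Å long (0.75), C1-C9 is 2.51 Å long (0.05), O5-H5 is 1.67 Å long (0.10).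

At 99% of that stretch the path is not yet at its end: the energy there lies 20.4 kcal/mol above the minimum at the product end of the path. The calculation gives a reaction energy of 40.7 kcal/mol in electronic energy between the minima at the two ends of the path at B3LYP-D3(BJ)/def2-SVP in the gas phase.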